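Look at this reaction with me, and cover up everything but the structures: `c1(CC)cccc2c1n[c:4](c(c2)/C=C1\SC(NC1=O)=S)[Cl:1].[c:6]1(ccc(F)cc1)[O-:8]>>C1(=O)NC(S/C1=C\c1[c:4](nc2c(cccc2CC)c1)[O:8][c:6]1ccc(F)cc1)=S.[Cl-:1]`. What happens here is an attack of an anionic nucleophile at an aromatic carbon that carries a halogen. On seeing them, the forecaster reasoned that the negative charge would spread onto the ring nitrogen next to C4. It thought that this nitrogen would act as a good electron sink. And the group on the neighbouring carbon? The forecaster argued that it would be a second, strong sink. The charge should run through the exocyclic double bond into the carbonyl and thiocarbonyl groups (the forecaster was mistaken about the thiocarbonyl: of the two, only the carbonyl is directly conjugated with that bond). That should lower the barrier noticeably.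

What about the attacking oxygen? The forecaster pictured the 4-fluorophenoxide as a soft, delocalised nucleophile. It would be bare in the gas phase. The forecaster assumed that the two partners would be bound by contacts to hydrogens of the substrate. Those contacts should be partly given up when the oxygen reaches C4. The forecaster inferred a figure for the barrier from these points.

And the transition state? The forecaster reasoned that chloride would be a good leaving group. It expected the extended acceptor to stabilise an adduct-like structure. The forecaster concluded that oxygen addition would govern the transition state. C4-O8 should stay long there, and C4-Cl1 should be stretched only moderately beyond its normal length.

Now let us turn to the calculation. The structures and energies were produced by the neural network potential OrbMol v2. Barriers count from the complex of the two partners, as gas-phase free energy (1 atm, 298 K, Grimme's treatment of low modes).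

How high is the barrier, then? The computation gives a barrier that comes to 8.0 kcal/mol. The blind guess of 12.0 kcal/mol for the barrier lies 4.0 kcal/mol over the calculated value. For the step as a whole, you have a reaction energy that comes to -22.7 kcal/mol between the path's two minima, the products lying together as one complex. The barrier starts from one conformer and arrangement of the partners, and a lower one is not ruled out.

Next, the electrons. Charges and Wiberg bond orders come from GFN2-xTB. Which way has charge moved between the partners? The 4-fluorophenoxide has given up electron density at the transition state, and the substrate has taken up electron density at the saddle point. How far have the bonds changed? The optimised structure has C4-O8 with a bond order of 0.43 at the transition state and C4-Cl1 with a bond order of 0.91. Inside the phenoxide you can read C6-O8 with a bond order of 1.20.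

What about the lengths? Take the carbon-chlorine bond: the computed reactant has C4-Cl1 measuring 1.75 Å at the reactant end, and you then meet a C4-Cl1 distance of 1.79 Å at the saddle point. The guess of 1.95 Å for C4-Cl1 is 0.16 Å longer than the calculated value. Now the carbon-oxygen bond. The computed product has C4-O8 of length 1.35 Å in the path's last minimum. At the transition state you find C4-O8 at 1.85 Å at the saddle point. The guess of 1.92 Å for C4-O8 is 0.07 Å longer than the calculated value. The potential imitates ωB97M-V with def2-TZVPD. To agree with DFT on like steps, the energy of the saddle point was lowered by three tenths of a kcal/mol.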